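Given `[C@H](C)(c1ccc(cc1)C(O)=O)NC(=O)c1n(Cc2ccc(C(F)(F)F)cc2)nnc1C[CH:2]=[CH2:3].c1c(ccc(c1)F)[C:1]#[N+:6][O-:4]>>c1c(C(O)=O)ccc(c1)[C@@H](NC(c1c(C[C@@H:2]2[CH2:3][C:1](c3ccc(cc3)F)=[N:6][O:4]2)nnn1Cc1ccc(C(F)(F)F)cc1)=O)C`, the forecaster judged the terminal double bond of the allyl arm to be essentially unactivated. The drawing shows a cycloaddition of a nitrile oxide to a terminal alkene. The forecaster had the drawings, the bonds that change, the method and the questions, but no number.

It reasoned that the triazole ring should exert only a mild inductive pull across the methylene group. It thought the amide, the carboxylic acid and the trifluoromethyl group too remote to act directly. It judged that the para-fluorophenyl group should hardly change the dipole. The forecaster concluded that the barrier should resemble that of a simple benzonitrile oxide adding to a terminal alkene. It argued that the linear dipole sits high in energy and only needs to bend. It assumed a strongly exothermic step.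

The forecaster pictured an early transition state with both new bonds still long. It expected C3-C1 to run ahead of C2-O4. It reasoned that the terminal carbon C3 should offer less resistance and good overlap with the dipole carbon C1. The forecaster thought the oxygen O4 should sit further out at the more substituted carbon C2.

The forecaster expected the large substrate to make contact with the incoming aryl dipole through its rings, its polar triazole and its amide. It reasoned that dispersion and electrostatic attraction at the saddle point should bring the barrier below that of a small model.

OrbMol v2 (a neural network potential) supplied the energies and structures. The potential imitates ωB97M-V/def2-TZVPD. A small network taught on similar steps at the potential's target DFT level corrected both geometries and energies. In what comes next, the zero is the separate molecules, in gas-phase electronic energy. How high does the step stand? The calculation comes to a 2.1 kcal/mol barrier. The blind forecast of 8.0 kcal/mol for the barrier proved 5.9 kcal/mol too high. Across the whole step, the computation yields an energy change of -61.9 kcal/mol between the separated, relaxed molecules of the two sides. The barrier rests on one starting conformer.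

Now the bonds themselves. For scale, the optimised product side has C3-C1 at 1.50 Å in the path's last minimum and C2-O4 measuring 1.45 Å at the product end. GFN2-xTB provided both the charges and the Wiberg bond orders. Among the bonds present in the reactants, the saddle point shows a C3-C2 bond order of 1.70 at the saddle, a C1-N6 bond order of 2.09 and an N6-O4 bond order of 1.32. The two bonds that form have a C3-C1 bond order of 0.26 and a C2-O4 bond order of 0.16.

For the carbon-carbon bond, the computed structure has C3-C1 measuring 2.17 Å at the saddle point, and the guess of 2.25 Å for C3-C1 ended up 0.08 Å too long. On the oxygen side, the saddle point has C2-O4 at 2.34 Å at the saddle. The forecast of 2.45 Å for C2-O4 was 0.11 Å too long. The drawing leaves out a hydrogen bond from a hydrogen on nitrogen to O4, present at all three points.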